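What is on the page before any number? `COc1cccc([C:6](=[O:1])/[CH:8]=[CH:3]\[O:7][C:2](C)=O)c1>>COc1cccc(/[C:6]([O:1][C:2](C)=O)=[CH:8]/[CH:3]=[O:7])c1` C6 bears the methoxyphenyl ring and the ketone oxygen O1. C8 links C6 to C3, and C3 bears O7, which carries the acetyl carbon C2. The step drawn here, read from left to right, is a 1,5-shift of an acyl group between the two oxygens of an enol ester of a 1,3-dicarbonyl compound.

What has to change? O1-C2 forms and O7-C2 breaks. C6-C8 rises to a double bond and C3-O7 rises to a double bond, while O1-C6 drops to a single bond and C8-C3 drops to a single bond.

What could be guessed from this alone? The forecaster pictured C2 bound partly to both oxygens at the transition state. It reasoned that bending the ester carbon out of conjugation and building the cyclic array would set the cost. The forecaster thought that the methoxyphenyl group would help the new bond by making O1 more nucleophilic. On the two sides of the step, the forecaster argued that the reactant ketone should gain from aryl conjugation and from the enol ester oxygen. It reasoned that an aldehyde would be less stabilized than an aryl ketone. The forecaster concluded that trading the aryl ketone for an aldehyde plus a styrenic enol ester should be uphill.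

A claim about a barrier means nothing until its terms are fixed. Here, unless something else is named, an energy here is an electronic energy at ωB97M-V/def2-TZVP on geometries from B3LYP-D3(BJ)/def2-SVP in the gas phase, and a barrier is counted from the reactant at its lowest located minimum. How high is the saddle point on that count? The calculation arrives at a barrier of 16.1 kcal/mol in electronic energy above the reactant at its lowest located minimum at ωB97M-V/def2-TZVP//B3LYP-D3(BJ)/def2-SVP in the gas phase. The blind forecast of 28.0 kcal/mol for the barrier in electronic energy above the reactant at its lowest located minimum at ωB97M-V/def2-TZVP//B3LYP-D3(BJ)/def2-SVP in the gas phase lies 11.9 kcal/mol over the calculated value.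

Does the starting point matter? The path has a starting point of its own, and it yields a barrier of 14.5 kcal/mol in electronic energy above the minimum at the reactant end of the path at ωB97M-V/def2-TZVP//B3LYP-D3(BJ)/def2-SVP in the gas phase.

What happens if the method changes while the geometries stay? The barrier in electronic energy above the reactant at its lowest located minimum in the gas phase, always with the saddle point and the minima on both sides as optimised at B3LYP-D3(BJ)/def2-SVP, comes to 13.2 kcal/mol at B3LYP-D3(BJ)/def2-SVP, 17.5 kcal/mol at M06-2X/6-311+G(d,p), 14.5 kcal/mol at PBE0-D3(BJ)/def2-TZVP, 17.5 kcal/mol at ωB97X-D/def2-TZVP and 16.1 kcal/mol at ωB97M-V/def2-TZVP. Take each shift in turn. Going from B3LYP-D3(BJ)/def2-SVP to M06-2X/6-311+G(d,p)//B3LYP-D3(BJ)/def2-SVP, in electronic energy in the gas phase, raises the barrier, counted from the reactant at its lowest located minimum, by 4.3 kcal/mol. Going from B3LYP-D3(BJ)/def2-SVP to PBE0-D3(BJ)/def2-TZVP//B3LYP-D3(BJ)/def2-SVP, in electronic energy in the gas phase, raises the barrier, counted from the reactant at its lowest located minimum, by 1.3 kcal/mol. Going from B3LYP-D3(BJ)/def2-SVP to ωB97X-D/def2-TZVP//B3LYP-D3(BJ)/def2-SVP, in electronic energy in the gas phase, raises the barrier, counted from the reactant at its lowest located minimum, by 4.3 kcal/mol.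

Where does the step lead? The path ends with a reaction energy in electronic energy between the minima at the two ends of the path at B3LYP-D3(BJ)/def2-SVP in the gas phase that comes to 0.3 kcal/mol. The same path shows a reaction energy in electronic energy between the minima at the two ends of the path at ωB97M-V/def2-TZVP//B3LYP-D3(BJ)/def2-SVP in the gas phase that comes to 0.9 kcal/mol. Next comes a reaction energy in electronic energy between the separate, relaxed molecules of the two sides at ωB97M-V/def2-TZVP//B3LYP-D3(BJ)/def2-SVP in the gas phase that comes to 2.6 kcal/mol. The blind forecast of 4.0 kcal/mol for the reaction energy in electronic energy between the separate, relaxed molecules of the two sides at ωB97M-V/def2-TZVP//B3LYP-D3(BJ)/def2-SVP in the gas phase lies 1.4 kcal/mol over the calculated value and counts as a hit.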